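`C=[CH:5]C.N[NH:4][CH:9]=O`

The ring of this step has four atoms at the saddle point, C5, H5, N4 and C9, and the step as drawn is `C=[CH:5]C.N[NH:4][CH:9]=O>>C=[C:5](C)[CH:9]=O.N[NH2:4]`. The steps classed with this one are steps that start from two molecules, taken from a public data set and computed anew; they share one pattern of bonds with it: a carbon-carbon bond forms, a hydrogen-nitrogen bond forms, a carbon-hydrogen bond breaks and a carbon-nitrogen bond breaks. Of a structure only the changing bonds, and which of them have an atom in common, decide on membership; 10 non-hydrogen atoms is the largest member's size.

One molecule is propene, a three-carbon alkene. Its central carbon, C5, bears H5, a methyl group and a double bond to the terminal methylene carbon. The other molecule is formohydrazide, hydrazine with a formyl group on one nitrogen. That nitrogen is N4, which bears one further hydrogen, the terminal amino group and C9. C9 is the formyl carbon, with a hydrogen of its own and a double bond to oxygen, and the link from N4 to C9 is the amide bond of the molecule. No atom carries a formal charge as drawn. C5-H5 and N4-C9 are the two bonds that break; C5-C9 and H5-N4 are the two that form. The products are methacrolein, in which C5 bears the formyl group where H5 stood, and hydrazine, in which N4 bears the former H5 where the formyl group stood.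

Measured from the separated molecules, the two barriers share one level, B3LYP-D3(BJ)/def2-SVP in the gas phase, which also gave geometries and harmonic frequencies; in this class two molecules meet at the saddle point. No vibration is ever at rest; what all of them keep at absolute zero is the zero-point energy, and its change enters the barrier. This step's barrier is 67.6 kcal/mol in electronic energy and 65.9 kcal/mol with zero-point energy: a correction of -1.7 kcal/mol. Counted over 130 of the class's steps, the correction has a median of -1.6 kcal/mol; the middle four fifths reach from -2.6 kcal/mol to -0.4 kcal/mol; the step told here lies inside that range. The rule to carry over: electronic barrier less 1.6 kcal/mol gives the barrier with zero-point energy, within 1.2 kcal/mol for at least four in five counted steps. The rule's answer for this step is 66.0 kcal/mol, the calculated barrier 65.9 kcal/mol; they part by 0.1 kcal/mol: inside the margin.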